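Which groups sit on the reacting atoms can be read off the structures as drawn: `CC(=O)OC[C@H:5](C(C)C)[C:9](=O)[CH:6]=[N+:2]=[N-:3]>>CC(=O)OC[C@H:5](C(C)C)[CH:6]=[C:9]=O.[N:2]#[N:3]`.

As drawn, from left to right, this step is a Wolff rearrangement.

The reactant is a diazo ketone. Its carbonyl carbon, C9, carries the ketone oxygen and links two further carbons, C5 on one side and C6 on the other. C6 bears one hydrogen and the diazo group, in which N2 is the inner nitrogen with the formal positive charge and N3 the terminal nitrogen with the formal negative charge. C5 is a stereocentre. Besides C9, it bears one hydrogen, an isopropyl group and a methylene group, and that methylene carries the oxygen of an acetate ester. The ester oxygen thus stands one carbon away from C5. The atoms of the ester and of the isopropyl group take part in none of the bonds that change.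

Five bonds change in this step. C6-N2 breaks, and N2-N3 rises to a triple bond: the two nitrogens leave as dinitrogen, the second product. C5-C9 breaks and C5-C6 forms, while C9-C6 rises to a double bond. The main product is a ketene, in which C6 now bears its hydrogen, C5 and the double bond to C9, and C9 bears that double bond and its oxygen. As drawn, C5 keeps its handedness, with C6 in the place that C9 held.

Electronic energies in the gas phase, barriers from the reactant at its lowest located minimum; both levels on geometries from B3LYP-D3(BJ)/def2-SVP.

The barrier of this step: 42.2 kcal/mol at B3LYP/def2-SVP; 43.3 kcal/mol at B3LYP-D3(BJ)/def2-SVP; the move, +1.1 kcal/mol.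

The class's own record, 97 steps computed alike: a median move of 0.0 kcal/mol, eight of ten from -0.7 kcal/mol to +0.8 kcal/mol: this step lies over the upper end of that span.

A small median move, 0.0 kcal/mol: on a next step of this class computed alike allow for 0.8 kcal/mol around the barrier at B3LYP/def2-SVP with the median added: so near the sum came to the barrier at B3LYP-D3(BJ)/def2-SVP in eight of ten or more of these steps.

On this step itself 42.2 kcal/mol with the median added gives 42.2 kcal/mol, 1.1 kcal/mol from the 43.3 kcal/mol at B3LYP-D3(BJ)/def2-SVP: outside that allowance. On the same geometries the more reliable ωB97M-V/def2-TZVP gives this step a barrier of 32.6 kcal/mol.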